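What has to be made and broken in `CC[C:7]([C+](C(C)(C)C)[CH:5]=[CH2:8])=[CH2:3]>>CC[C:7]1=C(C(C)(C)C)[CH+:5][CH2:8][CH2:3]1`, and what does the calculation give for its barrier?

One bond has to be made: C8-C3 forms, a new bond between two methylene ends. C8-C5 drops to a single bond, and C7-C3 drops to a single bond. As drawn, from left to right, this step is a 4 pi electrocyclic ring closure of a pentadienyl cation.

Now read the reactant along its chain of five carbons, which runs from C3 through C7 and an unlabelled central carbon to C5 and C8. C3 is a methylene end, doubly bonded to C7. C7 carries an ethyl group and is joined to the central carbon. That central carbon is drawn with the positive charge; it carries a tert-butyl group and bears no hydrogen. On its other side stands C5, which bears one hydrogen and is doubly bonded to C8, the second methylene end. The two substituents of the chain therefore stand on neighbouring carbons, C7 and the central carbon. C3 and C8, the two atoms that have to meet, each carry two hydrogens and no substituent.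

The new bond closes a ring of five carbons in the product. A double bond now joins C7, still carrying its ethyl group, to the carbon that bears the tert-butyl group. The positive charge stands on C5, which keeps its one hydrogen, and C8 and C3 are now ring methylene groups.

Geometries from B3LYP-D3(BJ)/def2-SVP; on them electronic energies in the gas phase, barriers from the reactant at its lowest located minimum. -0.1 kcal/mol: by so much this step's barrier moves from B3LYP/def2-SVP, 4.1 kcal/mol, to B3LYP-D3(BJ)/def2-SVP, 4.0 kcal/mol. The class's own record, 87 steps computed alike: a median move of -1.2 kcal/mol, eight of ten from -2.3 kcal/mol to -0.2 kcal/mol: this step lies over the upper end of that span. A next step of this class computed alike: its barrier at B3LYP/def2-SVP plus the class's median, give or take 1.1 kcal/mol, is what to expect at B3LYP-D3(BJ)/def2-SVP: it held in eight of ten or more of these steps. For this step too the sum came within the allowance: 2.9 kcal/mol, 1.1 kcal/mol from its barrier at B3LYP-D3(BJ)/def2-SVP; that allowance is the span's longer side: a step can lie beyond the nearer end of the span and within the allowance; with nothing added the two barriers lie 0.1 kcal/mol apart; this step is itself among the 87 steps counted.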